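Let us put on the board what all four paths share. We start from the same two molecules, the dipole `C/[N+:3]([CH2-:2])=[CH:9]/[C:6](C)=O` and the alkene `COC[CH:8]=[CH2:4]`. The methoxymethyl group stands on C8 of the alkene, and a carbonyl group stands on C9 of the dipole. On every path the dipole's ends, C2 and C9, each take a new bond to one alkene carbon, and C8-C4 and N3-C9 each drop to a single bond. Every product is drawn with a five-membered ring. All four transition states are s-cis at the carbonyl group.

The fork lies in which carbon goes where. In one pairing, `C/[N+:3]([CH2-:2])=[CH:9]/[C:6](C)=O.COC[CH:8]=[CH2:4]>>COC[C@@H:8]1[C@H:9]([C:6](C)=O)[N:3](C)[CH2:2][CH2:4]1`, C9-C8 forms and C2-C4 forms, and the two substituted carbons are bonded to each other. In the other pairing, `C/[N+:3]([CH2-:2])=[CH:9]/[C:6](C)=O.COC[CH:8]=[CH2:4]>>COC[C@H:8]1[CH2:2][N:3](C)[C@H:9]([C:6](C)=O)[CH2:4]1`, C9-C4 forms and C2-C8 forms, and the two substituted carbons stand apart. Each pairing comes in two shapes: endo, with the methoxymethyl group pointing to the side of the dipole's middle atom, and exo, with it pointing away from that side.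

We have four paths and three open questions. How far have the two new bonds come at each transition state? How high is each barrier? Can we name one path over the others?

When we talk about progress, by bond order is meant the Wiberg bond order in the IAO basis, at B3LYP-D3(BJ)/def2-SVP. We begin with one saddle point, which has C9-C8 at 2.66 Å and C2-C4 at 2.16 Å at the transition state of the exo substituted carbons bonded path, and the two forming bonds have made 31% of their change in bond order on average. Moving to the second path on our list, the optimised structure has C9-C4 at 2.48 Å and C2-C8 at 2.20 Å at the transition state of the endo substituted carbons apart path, and the two forming bonds have made 30% of their change in bond order on average. On to the third path, where the calculation finds C9-C8 at 2.52 Å and C2-C4 at 2.26 Å at the transition state of the endo substituted carbons bonded path, and the two forming bonds have made 28% of their change in bond order on average. The fourth path shows C9-C4 at 2.49 Å and C2-C8 at 2.23 Å at the transition state of the exo substituted carbons apart path, and the two forming bonds have made 29% of their change in bond order on average.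

Our next question is how high each path reaches. The level is ωB97M-V/def2-TZVP//B3LYP-D3(BJ)/def2-SVP in the gas phase, the energies are given in electronic energy and a barrier is counted from the separated molecules, unless something else is named. The path we began with has a 3.3 kcal/mol barrier in electronic energy above the separated molecules at ωB97M-V/def2-TZVP//B3LYP-D3(BJ)/def2-SVP in the gas phase on the exo substituted carbons bonded path. The second path has a 4.8 kcal/mol barrier in electronic energy above the separated molecules at ωB97M-V/def2-TZVP//B3LYP-D3(BJ)/def2-SVP in the gas phase on the endo substituted carbons apart path. The third has a 3.5 kcal/mol barrier in electronic energy above the separated molecules at ωB97M-V/def2-TZVP//B3LYP-D3(BJ)/def2-SVP in the gas phase on the endo substituted carbons bonded path. The fourth has a 3.9 kcal/mol barrier in electronic energy above the separated molecules at ωB97M-V/def2-TZVP//B3LYP-D3(BJ)/def2-SVP in the gas phase on the exo substituted carbons apart path.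

Let us set the bonded pair side by side: the barrier in electronic energy above the separated molecules at ωB97M-V/def2-TZVP//B3LYP-D3(BJ)/def2-SVP in the gas phase of the exo substituted carbons bonded path and that of the endo substituted carbons bonded path lie 0.2 kcal/mol apart, which counts as about the same. The exo substituted carbons bonded path and the endo substituted carbons bonded path lie too close to name a winner. Now the two exo paths: the barrier in electronic energy above the separated molecules at ωB97M-V/def2-TZVP//B3LYP-D3(BJ)/def2-SVP in the gas phase of the exo substituted carbons apart path and that of the exo substituted carbons bonded path lie 0.6 kcal/mol apart, which counts as about the same. Across the fork, going from the endo substituted carbons apart path to the exo substituted carbons bonded path lowers the barrier in electronic energy above the separated molecules at ωB97M-V/def2-TZVP//B3LYP-D3(BJ)/def2-SVP in the gas phase by 1.5 kcal/mol, from 4.8 kcal/mol to 3.3 kcal/mol. The series as a whole shows a range of 1.5 kcal/mol between the lowest and the highest value of the barrier in electronic energy above the separated molecules at ωB97M-V/def2-TZVP//B3LYP-D3(BJ)/def2-SVP in the gas phase in the series.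

How even are the two forming bonds on each path? In rising order of the synchronicity at the transition state: the exo substituted carbons bonded path, 0.73; the endo substituted carbons bonded path, 0.79, and the endo substituted carbons apart path, 0.82, and the exo substituted carbons apart path, 0.82, about the same. Where do the saddle points stand on the way from the molecules to the products? The transition state is early in all four paths. We come at last to the products themselves. In rising order of the reaction energy in electronic energy between the separate, relaxed molecules of the two sides at ωB97M-V/def2-TZVP//B3LYP-D3(BJ)/def2-SVP in the gas phase: the endo substituted carbons bonded path, -59.4 kcal/mol; the endo substituted carbons apart path, -58.2 kcal/mol, and the exo substituted carbons apart path, -57.7 kcal/mol, and the exo substituted carbons bonded path, -57.7 kcal/mol, about the same.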